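`COC(=O)[C:8]1=[C:1](c2ccccc2F)[CH2:2][C:9](=[O:4])[CH2:3]1`

Notes on the ring first. It has five members: C1, C2, C9, C3 and C8. C9 is the ketone carbon, with O4 on it and a methylene on each side, C2 and C3. The ring double bond runs between C1 and C8, opposite C9. C1 carries the fluorophenyl group and C8 carries the methyl ester, so neither group sits on the carbon that leaves.

Written out, the step is `COC(=O)[C:8]1=[C:1](c2ccccc2F)[CH2:2][C:9](=[O:4])[CH2:3]1>>COC(=O)[C:8]([C:1](c1ccccc1F)=[CH2:2])=[CH2:3].[C-:9]#[O+:4]`.

The step drawn here, read from left to right, is a cheletropic loss of carbon monoxide from a cyclic ketone to a diene.

Reading the drawing: C2-C9 and C3-C9 both break, and C9 leaves with O4. C2-C1 rises to a double bond, C8-C3 rises to a double bond and C9-O4 rises to a triple bond, while C1-C8 drops to a single bond. The aryl and ester groups end up on the inner carbons of the diene.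

From the structures one would expect the two bonds to C9 to break in a single motion. The forecaster reasoned that the strong triple bond of carbon monoxide would push the reaction energy down. It reasoned that giving up two sigma bonds for one new pi bond would push that energy up. The forecaster expected the fluorophenyl and ester groups to help only in part, since the new diene would twist. It concluded that the electronic reaction energy would be endothermic. The forecaster expected the barrier to lie above that reaction energy and expected the conjugating groups to lower it slightly.

Now for the height of the climb. The level is ωB97M-V/def2-TZVP//B3LYP-D3(BJ)/def2-SVP in the gas phase and the energies are given in electronic energy, unless something else is named; a barrier is counted from the reactant at its lowest located minimum. For this saddle point the calculation gives a 57.1 kcal/mol barrier in electronic energy above the reactant at its lowest located minimum at ωB97M-V/def2-TZVP//B3LYP-D3(BJ)/def2-SVP in the gas phase. The blind forecast of 47.0 kcal/mol for the barrier in electronic energy above the reactant at its lowest located minimum at ωB97M-V/def2-TZVP//B3LYP-D3(BJ)/def2-SVP in the gas phase was 10.1 kcal/mol too low.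

Where does the count start? Begin it at the minimum at the reactant end of the path, and the saddle point stands at a 56.9 kcal/mol barrier in electronic energy above the minimum at the reactant end of the path at ωB97M-V/def2-TZVP//B3LYP-D3(BJ)/def2-SVP in the gas phase.

Next question: how far does the number move with the level of theory? With the saddle point and the minima on both sides kept as optimised at B3LYP-D3(BJ)/def2-SVP, the barrier in electronic energy above the reactant at its lowest located minimum in the gas phase comes to 56.0 kcal/mol at B3LYP-D3(BJ)/def2-SVP, 55.5 kcal/mol at B3LYP/6-31G(d), 54.4 kcal/mol at B3LYP-D3(BJ)/6-31G(d), 59.1 kcal/mol at PBE0-D3(BJ)/def2-TZVP and 57.1 kcal/mol at ωB97M-V/def2-TZVP. Taking the alternatives one at a time, set against B3LYP-D3(BJ)/def2-SVP, B3LYP/6-31G(d)//B3LYP-D3(BJ)/def2-SVP moves the barrier, counted from the reactant at its lowest located minimum, by 0.5 kcal/mol, which counts as about the same, both in electronic energy in the gas phase. Adding the dispersion term to that small basis gives the second comparison: set against B3LYP-D3(BJ)/def2-SVP, B3LYP-D3(BJ)/6-31G(d)//B3LYP-D3(BJ)/def2-SVP lowers the barrier, counted from the reactant at its lowest located minimum, by 1.7 kcal/mol, both in electronic energy in the gas phase. For the third, set against B3LYP-D3(BJ)/def2-SVP, PBE0-D3(BJ)/def2-TZVP//B3LYP-D3(BJ)/def2-SVP raises the barrier, counted from the reactant at its lowest located minimum, by 3.1 kcal/mol, both in electronic energy in the gas phase.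

Last, where the step leads. The path ends at a reaction energy in electronic energy between the minima at the two ends of the path at ωB97M-V/def2-TZVP//B3LYP-D3(BJ)/def2-SVP in the gas phase that comes to 25.5 kcal/mol. The same two minima also show a reaction energy in electronic energy between the minima at the two ends of the path at B3LYP-D3(BJ)/def2-SVP in the gas phase that comes to 30.5 kcal/mol. The separated products give a reaction energy in electronic energy between the separate, relaxed molecules of the two sides at ωB97M-V/def2-TZVP//B3LYP-D3(BJ)/def2-SVP in the gas phase that comes to 27.5 kcal/mol. The blind forecast of 12.0 kcal/mol for the reaction energy in electronic energy between the separate, relaxed molecules of the two sides at ωB97M-V/def2-TZVP//B3LYP-D3(BJ)/def2-SVP in the gas phase was 15.5 kcal/mol too low.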